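I start with what the two paths share. They begin from one pair of molecules. In `[N-:2]=[N+:7]=[O:3]`, N2 and O3 are the two ends, with N7 between them. In `COC(OC)[C:9](C)=[CH2:6]`, C6 is the methylene end of the double bond, and C9 carries the methyl group and the dimethoxymethyl group. Each end of the three-atom unit must bond to one end of the double bond. On both paths, a five-membered ring closes. On both paths, C6-C9 drops to a single bond, and O3-N7 drops to a single bond.

The fork lies in the pairing of the ends. I write out the substituted carbon at nitrogen path: `[N-:2]=[N+:7]=[O:3].COC(OC)[C:9](C)=[CH2:6]>>COC(OC)[C@:9]1(C)[N:2]=[N:7][O:3][CH2:6]1`. Here O3-C6 forms and N2-C9 forms. That gives `COC(OC)[C@@:9]1(C)[CH2:6][O:3][N:7]=[N:2]1`, whose ring runs C9, N2, N7, O3, C6. I write out the substituted carbon at oxygen path too: `[N-:2]=[N+:7]=[O:3].COC(OC)[C:9](C)=[CH2:6]>>COC(OC)[C@:9]1(C)[O:3][N:7]=[N:2][CH2:6]1`. Here O3-C9 forms and N2-C6 forms. That gives `COC(OC)[C@@:9]1(C)[CH2:6][N:2]=[N:7][O:3]1`, whose ring runs C9, O3, N7, N2, C6. The atoms are the same and the connections differ.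

Three questions are open. How long are the forming bonds at each transition state? How high is each barrier? Where do the two transition states differ?

I take the substituted carbon at nitrogen path now. The reacting atoms at its transition state form a ring of five atoms. The optimised structure has 2.06 Å for O3-C6 and 2.03 Å for N2-C9 at the transition state of the substituted carbon at nitrogen path. Lengths alone leave the progress of these bonds open, and I want a measure for it. Here bond orders are Wiberg bond orders in the IAO basis, at B3LYP-D3(BJ)/def2-SVP. In this structure, on average the two forming bonds stand at 41% of their change in bond order at the transition state of the substituted carbon at nitrogen path. How evenly do the two bonds form? I note a synchronicity of 0.93 at the transition state of the substituted carbon at nitrogen path.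

I move to the substituted carbon at oxygen path and ask the same things. Again the reacting atoms at the transition state form a ring of five atoms. Its optimised structure has 2.12 Å for O3-C9 and 1.99 Å for N2-C6 at the transition state of the substituted carbon at oxygen path. In this structure, on average the two forming bonds stand at 39% of their change in bond order. For the evenness, I note a synchronicity of 0.83 at the transition state of the substituted carbon at oxygen path.

Both transition states are in hand, and I turn to their heights. Unless something else is named, an energy here is an electronic energy at ωB97M-V/def2-TZVP on geometries from B3LYP-D3(BJ)/def2-SVP in the gas phase and a barrier is counted from the separated molecules. I set the two barriers side by side: going from the substituted carbon at oxygen path to the substituted carbon at nitrogen path raises the barrier in electronic energy above the separated molecules at ωB97M-V/def2-TZVP//B3LYP-D3(BJ)/def2-SVP in the gas phase by 1.2 kcal/mol, from 27.0 kcal/mol to 28.2 kcal/mol. That settles the second question: the substituted carbon at oxygen path is favoured over the substituted carbon at nitrogen path, of the paths computed.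

Now the third question, one point at a time. How far have the forming bonds come on each path? The mean share of their change in bond order that the two forming bonds have made at the transition state of the substituted carbon at oxygen path, 39%, and that at the transition state of the substituted carbon at nitrogen path, 41%, are about the same. How even are they? The synchronicity at the transition state of the substituted carbon at nitrogen path, 0.93, is larger than that at the transition state of the substituted carbon at oxygen path, 0.83. Where does each transition state stand along its own path? The transition state of the substituted carbon at oxygen path is early, and the transition state of the substituted carbon at nitrogen path is central.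

I look at the two products next. The reaction energy in electronic energy between the separate, relaxed molecules of the two sides at ωB97M-V/def2-TZVP//B3LYP-D3(BJ)/def2-SVP in the gas phase on the substituted carbon at oxygen path, -15.4 kcal/mol, is lower than that on the substituted carbon at nitrogen path, -13.2 kcal/mol.

I finish with the barriers from the geometry optimisations. The barrier in electronic energy above the separated molecules at B3LYP-D3(BJ)/def2-SVP in the gas phase on the substituted carbon at nitrogen path, 22.8 kcal/mol, is higher than that on the substituted carbon at oxygen path, 21.4 kcal/mol.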